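Looking at `C/[CH:5]=[CH:3]\CC#N.CC(C)[C:2](=[O:8])[O:7][OH:4]>>C[C@H:5]1[C@@H:3](CC#N)[O:4]1.CC(C)[C:2]([OH:8])=[O:7]`, the forecaster thought of the double bond between C3 and C5 as the nucleophile and of O4 as the electrophile. As drawn, from left to right, this step is an epoxidation of an alkene by a peracid (the Prilezhaev reaction). Partner A is `C/[CH:5]=[CH:3]\CC#N`, which bears C3 and C5, and partner B is `CC(C)[C:2](=[O:8])[O:7][OH:4]`, which bears C2, O4, O7, O8 and H4. In partner A a methyl group stands on C5 and a cyanomethyl group on C3, with the cyano group one methylene removed from the double bond. In partner B, O8 is the carbonyl oxygen on C2, O7 links C2 to O4, and O4 is the terminal oxygen that bears H4. As drawn, C5-O4 and C3-O4 form, H4-O8 forms, and O4-H4 and O4-O7 break.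

The forecaster reasoned that the barrier should depend on the electron richness of the double bond. It argued that the methyl group would donate and that the cyano group would withdraw inductively. The alkene should therefore be slightly deactivated, and the isobutyryl group was expected to matter only a little. The forecaster expected a barrier somewhat above that of a plain dialkyl alkene.

The new carbon-oxygen bonds were expected to be long and only partly formed. The forecaster mistakenly reasoned that O4 would sit closer to the carbon best able to carry a developing partial positive charge, though an electrophile normally sits farther from such a carbon. It judged that carbon to be C5. The transfer of H4 should lag, with H4 still largely bound to O4. The forecaster assumed that the H4-O8 distance would stay well beyond a normal hydroxyl bond length. O4-O7 was expected to be substantially elongated. The forecaster concluded that weakly formed carbon-oxygen bonds and an advanced cleavage of O4-O7 would balance in a central transition state.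

The optimised saddle point carries a single imaginary frequency of 434i cm-1, and the path runs in one stage. The new bond at the methyl-bearing carbon appears with C5-O4 at 2.21 Å at the transition state. The forecast of 2.02 Å for C5-O4 turned out 0.19 Å too short. At the other alkene carbon the same structure has C3-O4 at 1.96 Å. The guess that O4 would sit closer to C5 does not hold. For the migrating hydrogen the calculation finds H4-O8 at 1.59 Å. The forecast of 1.38 Å for H4-O8 turned out 0.21 Å too short. On the oxygen that H4 leaves, the saddle point has O4-H4 at 1.01 Å, set beside O4-H4 at 0.99 Å at the reactant end of the path. The peroxide link shows O4-O7 at 1.85 Å at the transition state, set beside O4-O7 at 1.43 Å at the reactant end of the path.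

Charges are IAO charges and bond orders are Wiberg bond orders in the IAO basis, at B3LYP-D3(BJ)/def2-SVP. How far has each bond come? On the peroxy side, O4-O7 has covered 48% of the way to its product bond order at the transition state, and O4-H4 has covered 11% of the way to its product bond order. For the new bonds to the alkene carbons, C3-O4 has covered 38% of the way to its product bond order, and C5-O4 has covered 28% of the way to its product bond order. At the carbonyl oxygen, H4-O8 has covered 16% of the way to its product bond order, and over the whole set, the several forming and breaking bonds have made 28% of their change in bond order on average. The blind forecast that the transition state would be central does not hold: this is an early transition state.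

In what sequence do the bonds change? Along the path O4-O7 changes before O4-H4, and along the path H4-O8 and O4-H4 change together. Along the path C5-O4 lags behind O4-O7. The bond orders at the saddle point give the same structure in another measure. At the alkene carbons, the bond order of C5-O4 at the transition state, 0.26, is smaller than that of C3-O4, 0.36. Around O4, the bond order of O4-H4 at the transition state, 0.70, is larger than that of O4-O7, 0.50. The carbon-carbon link of partner A shows a C5-C3 bond order of 1.49 at the transition state, and the carboxyl unit shows an O7-C2 bond order of 1.35 alongside a C2-O8 bond order of 1.55.

And how does the charge stand between the partners? Here partner A has given up 0.33 e of charge at the transition state, and partner B has taken up 0.33 e of charge at the transition state. The saddle point has -0.34 e on O7 at the transition state, set beside -0.15 e on O7 at the reactant end of the path. Among the frontier orbitals, the gap from the HOMO of partner A to the LUMO of partner B at B3LYP-D3(BJ)/def2-SVP, 7.1 eV, is smaller than the gap from the HOMO of partner B to the LUMO of partner A at B3LYP-D3(BJ)/def2-SVP, 7.5 eV.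

The energies remain. Unless something else is named, an energy here is an electronic energy at M06-2X/def2-TZVP on geometries from B3LYP-D3(BJ)/def2-SVP in the gas phase and a barrier is counted from the complex of the two partners. What does it cost to bring the two partners to their shapes at the saddle point? The 1.8 kcal/mol of electronic energy to distort partner A, the 28.0 kcal/mol of electronic energy to distort partner B and the electronic interaction energy of -18.0 kcal/mol between them add up to the barrier of 11.8 kcal/mol in electronic energy above the separated molecules at B3LYP-D3(BJ)/def2-SVP in the gas phase. The same saddle point also carries a 19.6 kcal/mol barrier above the complex of the two partners, in electronic energy at B3LYP-D3(BJ)/def2-SVP in the gas phase. One caution: in a basis of this size each partner borrows the other's basis functions once the two are close, which lowers the complex and the transition state by a few kcal/mol against the separated molecules (basis-set superposition). A continuum medium is the next question. At B3LYP-D3(BJ)/def2-SVP, in electronic energy, the SMD (solvation model based on density) continuum model of acetonitrile in place of the gas phase moves the barrier, counted from the separated molecules, by 0.2 kcal/mol: the two values count as about the same. At B3LYP-D3(BJ)/def2-SVP, in electronic energy, the SMD (solvation model based on density) continuum model of toluene in place of the gas phase moves the barrier, counted from the separated molecules, by 0.5 kcal/mol: the two values count as about the same. From one end of the path to the other, the calculation gives a reaction energy of -59.3 kcal/mol between the minima at the two ends of the path, in electronic energy at M06-2X/def2-TZVP//B3LYP-D3(BJ)/def2-SVP in the gas phase. How high, then, is the barrier? The saddle point stands at a 33.3 kcal/mol barrier above the complex of the two partners, in electronic energy at M06-2X/def2-TZVP//B3LYP-D3(BJ)/def2-SVP in the gas phase. The blind forecast of 14.5 kcal/mol for the barrier in electronic energy above the complex of the two partners at M06-2X/def2-TZVP//B3LYP-D3(BJ)/def2-SVP in the gas phase turned out 18.8 kcal/mol too low. With the geometries unchanged, a better level, ωB97M-V/def2-TZVP, gives this step a barrier of 29.5 kcal/mol above the complex of the two partners.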